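Question: from the drawn reaction `O=C1N(C[C:2]#[CH:7])C(=O)[C@]2(c3ccc(cc3)N)C[C@H]12.C(c1ccc(cc1)F)[N:6]=[N+:8]=[N-:3]>>c1cc(ccc1[C@@]12C(=O)N(C[c:2]3[cH:7][n:3][n:8][n:6]3Cc3ccc(F)cc3)C(=O)[C@H]2C1)N`, how high does the barrier lie, and how long are C7-N3 and C2-N6 in the transition state?

In the substrate, C2 and C7 are the two carbons of the triple bond. C7 carries the hydrogen, and C2 carries the methylene group on the imide nitrogen. That imide is a five-membered ring fused to a cyclopropane, and the cyclopropane bears an aminophenyl group. In the fluorobenzyl azide, N6 carries the benzyl methylene group, N8 is the central nitrogen and N3 is the terminal one. C7-N3 forms and C2-N6 forms. The product holds a new five-membered ring of two carbons and three nitrogens. In kind, the step is a cycloaddition of an azide to a terminal alkyne that gives the 1,5-triazole.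

The forecaster saw the structures, the changing bonds, the method and the questions, but no number. The forecaster reasoned that neither partner would gain much frontier orbital assistance. It argued that the imide one methylene away from the alkyne would exert only a mild inductive pull. The forecaster concluded that the barrier would be mostly the cost of bending the azide and the alkyne. It expected contacts between the partners to be partly lost at the transition state, which would add some height. The forecaster expected the methylene groups on C2 and N6 to add a little more. The forecaster expected C7 and N3 to approach more closely. It reasoned that repulsion between two substituted atoms would keep C2-N6 longer. It also thought that N3 would be the more electrophilic nitrogen and would favour bonding with C7.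

The source of both geometries and energies is OrbMol v2, a neural network potential. The potential mimics ωB97M-V with def2-TZVPD. A small network trained on like steps at the potential's target DFT level corrected geometries and energies alike. The measure is gas-phase electronic energy, from the complex of both partners.

The height comes first. The computation gives a barrier that comes to 24.6 kcal/mol, and the blind forecast of 25.0 kcal/mol for the barrier turned out 0.4 kcal/mol too high. The step also carries a -71.0 kcal/mol reaction energy, from one end of the path to the other. The barrier starts from one arrangement and conformer of the partners, and a lower one is not ruled out.

The bonds come next. Charges and Wiberg bond orders come from GFN2-xTB. The two new contacts carry a bond order of 0.29 for C7-N3 at the saddle point and a bond order of 0.23 for C2-N6. Within the alkyne and the azide, the computed structure has a bond order of 2.59 for C7-C2, a bond order of 1.47 for N6-N8 and a bond order of 2.06 for N8-N3. The substrate has given up electron density at the transition state, and the fluorobenzyl azide has taken up electron density at the transition state. The finished ring has C7-N3 at 1.36 Å at the path's end and C2-N6 at 1.35 Å at the product end of the path.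

Now the contact between the terminal alkyne carbon and the terminal azide nitrogen. The computed saddle point has C7-N3 of length 2.10 Å at the saddle point, and the forecast of 2.07 Å for C7-N3 proved 0.03 Å too short.

The other contact joins the substituted alkyne carbon to the benzyl-bearing nitrogen. The same structure has C2-N6 at 2.18 Å at the saddle, and the guess of 2.25 Å for C2-N6 ended up 0.07 Å too long.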